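I start at the reactant end, with every bond still as drawn. The molecule is `C[C:7](=[O:8])[CH:6]=[C:3]=N`. I read the chain atom by atom. A methyl group sits on C7. C7 carries the carbonyl oxygen O8. C7 is joined to C6, which bears one hydrogen. C6 is doubly bonded to C3, and C3 is doubly bonded to a terminal nitrogen with its own hydrogen.

Now the product, `[H]/N=[C:3]1\[O:8][C:7](C)=[CH:6]1`. It is a ring of four atoms: C3, O8, C7, C6. The nitrogen stays outside the ring, still doubly bonded to C3. The methyl group stays on C7.

I list what has to happen. C3-O8 forms; it is the one new bond, and nothing breaks. C7-O8 drops to a single bond. C7-C6 rises to a double bond. C6-C3 drops to a single bond. The reacting atoms form a ring of four atoms at the transition state, the same four atoms I have just named.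

My questions are these. How long is the gap between C3 and O8 at the start of the stretch where the bonds change? Where in that stretch does the top of the path lie? Do the four changes come in one go or in separate stages? How high is the barrier?

I need conventions before I look at anything. For the bonding, bond orders are Wiberg bond orders in the IAO basis and charges are IAO charges. For the energies, what follows is electronic energy at B3LYP-D3(BJ)/def2-SVP in the gas phase wherever nothing else is named, with each barrier counted from the minimum at the reactant end of the path.

I go to the start of the stretch and look at the distance between the carbonyl oxygen and the central carbon of the cumulated unit. In the calculation, 4% into the stretch of the path in which the bonds change, the electronic energy at B3LYP-D3(BJ)/def2-SVP in the gas phase stands at 17.9 kcal/mol above the minimum at the reactant end of the path; C3-O8 is 2.25 Å long (bond order 0.10).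

Next I want the top. I keep my eye on the same pair of atoms. The computed path shows that the transition state comes at 49% of the stretch of the path in which the bonds change. As a verdict on its position, judged by how far the bond changes have come, the transition state is central. For the new bond itself, C3-O8 reaches half of its change at 52% of the stretch of the path in which the bonds change.

That leaves the question of sequence among the four changes. On this, along the path the bonds change in one stage.

Now the height. The climb to the saddle point comes out as a barrier of 24.5 kcal/mol in electronic energy above the minimum at the reactant end of the path at B3LYP-D3(BJ)/def2-SVP in the gas phase. A second level on the same geometry yields a barrier of 24.0 kcal/mol in electronic energy above the minimum at the reactant end of the path at ωB97M-V/def2-TZVP//B3LYP-D3(BJ)/def2-SVP in the gas phase.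

I finish at the product end of the stretch. What I look at there is the ring bond between O8 and C3, and what energy the closed ring has at that point. On the optimised path, 97% into the stretch of the path in which the bonds change, the electronic energy at B3LYP-D3(BJ)/def2-SVP in the gas phase stands at 18.4 kcal/mol above the minimum at the reactant end of the path; C3-O8 is 1.51 Å long (bond order 0.83).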